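`CC[N-:6]/[N+:9](C)=[N:5]/C.CS[C:4]#[CH:1]`

The bonds we have to make run from the two end nitrogens, N5 and N6, of `CC[N-:6]/[N+:9](C)=[N:5]/C` to the two carbons of the triple bond, C1 and C4, of `CS[C:4]#[CH:1]`. No bond breaks in the drawing, and no atom leaves. Everything that goes in comes out again in one five-membered ring, built from N5, N9, N6, C1 and C4.

Let us read the substituents off the board. N6 carries the ethyl group and the formal negative charge. N9, in the middle of the chain, carries a methyl group and the formal positive charge. N5 carries a methyl group. On the other molecule, C4 carries the methylthio group and C1 carries the hydrogen. The two ends of the nitrogen chain are different, and the two ends of the triple bond are different too, so two pairings can be drawn.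

That is our fork. On path 2, N5-C4 forms and N6-C1 forms, and the ring that closes is `CC[N:6]1[CH:1]=[C:4](SC)[N:5](C)[N:9]1C`. On path 1 the partners are crossed: N5-C1 forms and N6-C4 forms, and the ring that closes is `CC[N:6]1[C:4](SC)=[CH:1][N:5](C)[N:9]1C`. In either ring, N5-N9 drops to a single bond, and the triple bond between C1 and C4 is drawn as a double bond. The two products contain the same atoms and the same groups, and they are told apart by where the methylthio group stands: next to the methyl-bearing N5 on path 2, next to the ethyl-bearing N6 on path 1.

So we have some questions for the whiteboard. What does each path look like at its transition state? How high is each barrier? And what, if anything, sets the two transition states apart?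

We need a yardstick for the new bonds, and here by bond order is meant the Wiberg bond order in the IAO basis, at B3LYP-D3(BJ)/def2-SVP. Let us begin with path 2, where the reacting atoms form a ring of five atoms at the transition state. How do the two new bonds compare in length? In the optimised structure, N5-C4 at the transition state of path 2, 2.38 Å, is longer than N6-C1, 2.02 Å. Now the bond orders of that pair: N5-C4 has made 22% of its change in bond order at the transition state of path 2, and N6-C1 has made 36% of its change in bond order.

We move across to path 1, keeping an eye on the swap of partners: here C4 meets N6 and C1 meets N5. The reacting atoms again form a ring of five atoms. What do the two lengths look like on this side? The calculation has it that N6-C4 at the transition state of path 1, 2.36 Å, is longer than N5-C1, 2.04 Å. And the bond orders of this pair? Here N5-C1 has made 35% of its change in bond order at the transition state of path 1, and N6-C4 has made 22% of its change in bond order.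

Now we are ready for energies. What follows is electronic energy at ωB97M-V/def2-TZVP on geometries from B3LYP-D3(BJ)/def2-SVP in the gas phase wherever nothing else is named, with each barrier counted from the separated molecules. How high is each barrier, then? The barrier in electronic energy above the separated molecules at ωB97M-V/def2-TZVP//B3LYP-D3(BJ)/def2-SVP in the gas phase on path 2, 23.2 kcal/mol, and that on path 1, 23.3 kcal/mol, are about the same. And how wide is the gap between them? Computed directly, the barrier in electronic energy above the separated molecules at ωB97M-V/def2-TZVP//B3LYP-D3(BJ)/def2-SVP in the gas phase of path 1 and that of path 2 lie 0.1 kcal/mol apart, which counts as about the same. Can we name one path from these two barriers? Path 2 and path 1 lie too close to name a winner.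

Where do the two saddle points stand on the way from the starting molecules to the rings? The transition state is early in both paths. Then we turn to the two rings themselves, and ask what each path releases on closing. For the two products, the reaction energy in electronic energy between the separate, relaxed molecules of the two sides at ωB97M-V/def2-TZVP//B3LYP-D3(BJ)/def2-SVP in the gas phase on path 2, -56.4 kcal/mol, and that on path 1, -56.4 kcal/mol, are about the same. We end with the pair of barriers from the method that supplied the geometries: the barrier in electronic energy above the separated molecules at B3LYP-D3(BJ)/def2-SVP in the gas phase on path 2, 18.2 kcal/mol, and that on path 1, 18.3 kcal/mol, are about the same.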